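Question: in the step `Fc1ccccc1[C:1]1=[C:8](Cl)[C@@H:4]2CC[C@H:7]1[C:5]2=[O:2]>>[O+:2]#[C-:5].Fc1ccccc1[C:1]1=[CH:7]CC[CH:4]=[C:8]1Cl`, which bonds change, how far has each come at the transition state, and how high is the barrier?

Answer: C4-C5 and C7-C5 are the two bonds that break, and both belong to C5, the carbonyl carbon. No bond forms between atoms that were unbonded. Three changes appear in the ring as drawn: C4-C8 rises to a double bond, C1-C7 rises to a double bond, and C8-C1 drops to a single bond. The departing carbon and oxygen end as carbon monoxide, with C5-O2 drawn as a triple bond. As drawn, from left to right, this step is a cheletropic loss of carbon monoxide from a cyclic ketone to a diene.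

Now the surroundings. In the reactant, C5 is a one-carbon bridge across a six-membered ring made of C1, C8, C4, two methylene carbons and C7. C8 carries the chlorine and stands next to C4. C1 carries the fluorophenyl group and stands next to C7. The two ends of the bridge therefore have different neighbours. Three questions are open. Do C4-C5 and C7-C5 have the same length at the transition state? How far has each lost its bond order there? What becomes of the charge on C5?

The optimised reactant has C4-C5 at 1.55 Å at the reactant end of the path and C7-C5 at 1.54 Å. The saddle point has lengths of 2.16 Å for C4-C5 and 2.06 Å for C7-C5 at the transition state. For the next figures, by bond order is meant the Wiberg bond order in the IAO basis, by charge the IAO charge, at B3LYP-D3(BJ)/def2-SVP. The two breaking bonds appear as C4-C5 with a bond order of 0.36 at the transition state and C7-C5 with a bond order of 0.41. In terms of progress, C4-C5 stands at 60% of its change in bond order, and C7-C5 stands at 55% of its change in bond order. The ring bonds at that point show C4-C8 with a bond order of 1.39, C1-C7 with a bond order of 1.33 and C8-C1 with a bond order of 1.33. The departing carbonyl unit has C5-O2 with a bond order of 2.25. As for the charge, C5 carries a charge of 0.40 e on C5 at the reactant end of the path, and then a charge of 0.20 e on C5 at the transition state.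

Where does this saddle point lie between the two ends? On average the two breaking bonds stand at 58% of their change in bond order, and the transition state is central. As for the course of the change, along the path the bonds change in one stage.

How high is the step, and where does it end? For the energies, unless the sentence names something else, read every energy as electronic energy at PBE0-D3(BJ)/def2-TZVP on geometries from B3LYP-D3(BJ)/def2-SVP in the gas phase and every barrier as measured from the reactant at its lowest located minimum. The calculation gives a 41.4 kcal/mol barrier at PBE0-D3(BJ)/def2-TZVP//B3LYP-D3(BJ)/def2-SVP in the gas phase, in electronic energy, above the reactant at its lowest located minimum. The step closes with a reaction energy of 19.5 kcal/mol at PBE0-D3(BJ)/def2-TZVP//B3LYP-D3(BJ)/def2-SVP in the gas phase, in electronic energy, between the separate, relaxed molecules of the two sides. For steps of this kind the more reliable ωB97M-V/def2-TZVP puts the reaction energy about 10 kcal/mol lower than PBE0-D3(BJ)/def2-TZVP does, which would make it about +10 kcal/mol for this step.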